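In the ketone `C[C:1](=[O:3])[C@H:7](C(F)F)[SiH:5](C)C`, C7 stands next to the carbonyl carbon C1 and bears one hydrogen, a difluoromethyl group and a dimethylsilyl group. C1 bears a methyl group and the doubly bonded O3, and Si5, the silicon of the dimethylsilyl group, bears one hydrogen and two methyl groups. The product is the silyl enol ether `C/[C:1]([O:3][SiH:5](C)C)=[CH:7]\C(F)F`, and the labelled reaction is `C[C:1](=[O:3])[C@H:7](C(F)F)[SiH:5](C)C>>C/[C:1]([O:3][SiH:5](C)C)=[CH:7]\C(F)F`. As drawn, from left to right, this step is a 1,3-shift of a silyl group from carbon to oxygen. On the product side the Si5-O3 bond is new, and O3 bridges C1 and Si5. The Si5-C7 bond is gone, and C7 carries one hydrogen, the difluoromethyl group and C1. The C7-C1 bond rises to a double bond, and the C1-O3 bond drops to a single bond. C7 is a stereocentre as drawn in the reactant, with four different groups on it; in the product it is one end of the new carbon-carbon double bond. That double bond has a defined geometry as drawn: the methyl group on C1 and the difluoromethyl group on C7 stand cis to each other, and the silyloxy group on C1 stands trans to the difluoromethyl group. The comparison is of electronic energies in the gas phase; each reaction energy is taken between the reactant and the product, each at its lowest located minimum; both levels are run on one set of geometries, from B3LYP-D3(BJ)/def2-SVP. This step's reaction energy reads -5.6 kcal/mol at B3LYP-D3(BJ)/def2-SVP and -8.7 kcal/mol at B3LYP-D3(BJ)/def2-TZVP; that is a shift of -3.1 kcal/mol. Over 203 counted steps of this class, the same change of level shifts the reaction energy by -2.5 kcal/mol in the median, by -3.3 kcal/mol to -1.8 kcal/mol in eight of ten; among those counted, this step lies inside that span. For a further step in this class, the estimate of the reaction energy at B3LYP-D3(BJ)/def2-TZVP is the value at B3LYP-D3(BJ)/def2-SVP less 2.5 kcal/mol, usually to within 0.8 kcal/mol, as far as that span reaches from the median; the margin tells how well the one level can stand in for the other in this class, not how accurate either is. Worked on this step, -5.6 kcal/mol less 2.5 kcal/mol makes -8.1 kcal/mol; the calculation at B3LYP-D3(BJ)/def2-TZVP has -8.7 kcal/mol; the difference, 0.6 kcal/mol, is inside the margin.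

How often such an estimate holds was counted on some computed cases of the class; for further cases it may hold less often.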